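The forecaster could see the two drawn molecules, the ring they close to, the list of bonds that change, and the method that was to be applied. It could see no energy, no distance and no bond order from the calculation.

What do the structures say? Written with its labels, the step is `CC[N+:4](=[CH2:2])[O-:3].CC(=O)[C:8]#[CH:6]>>CC[N:4]1[CH2:2][CH:6]=[C:8](C(C)=O)[O:3]1`. Partner A is `[CH2:2]=[N+:4]([O-:3])CC`, which bears C2, O3 and N4, and partner B is `[CH:6]#[C:8]C(C)=O`, which bears C6 and C8. In partner A the methylene carbon C2 is drawn with a double bond to N4, which bears a formal positive charge, an ethyl group and the negatively charged O3. In partner B the terminal carbon C6 is drawn with a triple bond to C8, and C8 bears the acetyl group. C2-C6 forms and O3-C8 forms. The product `CCN1CC=C(C(C)=O)O1` is a ring of five atoms with the acetyl group on the ring carbon next to oxygen.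

Where would the barrier lie? The forecaster reasoned that C6 is the electrophilic end of the conjugated ynone, and it reasoned that the carbon end of the dipole would find a good electronic partner there, which probably mistakes the dipole's polarity, since in a nitrone the nucleophilic end is the oxygen. It expected a price for bending the triple bond and distorting the dipole, and it expected the conjugated ketone to reduce that price. The forecaster assumed that counting from separated molecules would add an entropic penalty on top of the electronic barrier.

What would the saddle point look like? The forecaster thought that a step which trades two pi bonds for two sigma bonds should be strongly exergonic. It expected an early transition state for that reason, with both forming bonds still long. The carbon-carbon contact was expected to be the shorter of the two.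

How long are the forming bonds in the optimised saddle point? There the reacting atoms form a ring of five atoms. The carbon-carbon contact appears as C2-C6 measuring 2.04 Å at the transition state, against C2-C6 measuring 1.50 Å at the product end of the path. The blind forecast of 2.20 Å for C2-C6 at the transition state is 0.16 Å longer than the calculated value.

The contact from oxygen comes next. The saddle point has O3-C8 measuring 2.34 Å, and the finished ring has O3-C8 measuring 1.36 Å at the product end of the path. On this distance, the blind forecast of 2.40 Å for O3-C8 at the transition state is 0.06 Å longer than the calculated value and counts as a hit.

How high is the barrier? As a convention for the energies, barriers are counted from the separated molecules; unless something else is named they are given in free energy (harmonic, 1 atm), in the gas phase, at ωB97M-V/def2-TZVP//B3LYP-D3(BJ)/def2-SVP. The calculation gives a barrier in free energy (harmonic, 1 atm) above the separated molecules at ωB97M-V/def2-TZVP//B3LYP-D3(BJ)/def2-SVP in the gas phase that comes to 21.8 kcal/mol. For this height, the blind forecast of 23.0 kcal/mol for the barrier in free energy (harmonic, 1 atm) above the separated molecules at ωB97M-V/def2-TZVP//B3LYP-D3(BJ)/def2-SVP in the gas phase lies 1.2 kcal/mol over the calculated value and counts as a hit. The ring closure ends with a -37.1 kcal/mol reaction energy in free energy (harmonic, 1 atm) between the separate, relaxed molecules of the two sides at ωB97M-V/def2-TZVP//B3LYP-D3(BJ)/def2-SVP in the gas phase.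

How far have the bonds come at the top? One definition is needed here: bond orders are Wiberg bond orders in the IAO basis and charges are IAO charges, at B3LYP-D3(BJ)/def2-SVP. By that count, C2-C6 has covered 41% of the way to its product bond order at the transition state, and O3-C8 has covered 19% of the way to its product bond order. On average the two forming bonds stand at 30% of their change in bond order. As to where the saddle point sits on the path, the blind forecast that the transition state would be early holds: the transition state is early.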